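How high is the barrier for this step? Before any figure, look at the drawing.

`[Pd:1]([Br:5])([C@@H:4](C(OC)=O)[CH2:3]c1c(c(ccc1)/C=C/[C@@H]1C[C@H](CC(O1)=O)O)Cl)<-[C:6]1N(c2c(cc(cc2C)C)C)CCN1c1c(cc(C)cc1C)C>>[PdH:1]<-1([Br:5])(<-[C:6]2N(CCN2c2c(cc(C)cc2C)C)c2c(C)cc(C)cc2C)<-[CH:3](=[CH:4]1C(OC)=O)c1cccc(c1Cl)/C=C/[C@H]1OC(=O)C[C@@H](C1)O`

The drawing shows a beta-hydride elimination at palladium. In the starting complex Pd1 holds a dimesityl imidazolidinylidene carbene and bromide. A neural network potential named OrbMol v2 supplied both energies and geometries. The third group on palladium is a carbon chain bonded through C4, which bears a methyl ester and is bonded to C3. C3 carries H3 and an aromatic ring. That ring has a chlorine beside its link to C3, and next to the chlorine an alkenyl chain leads to a lactone ring bearing a hydroxyl group.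

Which atoms take part? In the drawing Pd1-H3 forms while C3-H3 breaks; C3 joins Pd1 as part of the bound alkene. What does the drawing leave out? The drawing omits it, but at the start H3 and C3 are already held by Pd1, an agostic contact. Which groups face each other on the metal? On Pd1, C4 lies opposite C6 at the start and the former H3 opposite Br5 at the end, and no rearranged form was calculated. How does the new alkene come out? The bound alkene ends with its two groups on opposite sides of the double bond.

Now walk along the path, following the hydrogen first. C3-H3 goes from 1.23 Å in the starting form to 1.65 Å at the top of the barrier. Pd1-H3 is 1.56 Å at the top of the barrier and 1.53 Å in the final form. How do the two alkene carbons respond? Pd1-C3 runs from 2.26 Å in the starting form to 2.21 Å at the top of the barrier. Pd1-C4 goes from 2.05 Å through 2.12 Å at the top of the barrier to 2.24 Å. C4-C3 is 1.41 Å at the top of the barrier, against 1.48 Å in the starting form and 1.37 Å in the final form. What do the other ligands do? At the top of the barrier Pd1-C6 comes to 2.02 Å; it is 2.05 Å in the starting form and 1.99 Å in the final form. At the top of the barrier Pd1-Br5 stands at 2.49 Å; it is 2.44 Å in the starting form and 2.55 Å in the final form. The angle C6-Pd1-H3 runs from 89° at the top of the barrier to 81° in the final form.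

Now back to your question. OrbMol v2 aims to copy ωB97M-V/def2-TZVPD; a small network taught at this level on similar steps corrected its electronic energies. These corrected figures are the ones I quote here. Gas-phase electronic energy is meant, measured from the first minimum. The step has to cross an activation barrier of 1.6 kcal/mol. The path started from a single initial conformer. How does the final form compare with the start? The second minimum sits 3.4 kcal/mol below the first. Keep two remarks beside these figures. In one direction, forward or back, the barrier is near the error of the method. Zero-point energy is missing from the electronic energies, and a hydrogen moves in this step.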